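`C(C)n1[cH:9][c:7](c(n1)C(=O)N)[NH:2][C:6](=[O:1])[c:3]1[cH:4]cc(Cn2c(C)cc(n2)C)[o:8]1`

Amide nitrogen N2 carries hydrogen H2 and pyrazole ring carbon C7, while carbonyl carbon C6 carries oxygen O1 and furan ring carbon C3, which is bonded to ring oxygen O8. These groups belong to `C(C)n1[cH:9][c:7](c(n1)C(=O)N)[NH:2][C:6](=[O:1])[c:3]1[cH:4]cc(Cn2c(C)cc(n2)C)[o:8]1`, and the moving part is the link C6-N2. No bond forms or breaks: this is a rotation around the bond from carbon to nitrogen in an N-aryl amide. Turning about this link carries H2 and C7 around the carbonyl, and the ring neighbours travel with them. A neural network potential named OrbMol v2 yielded the energies and coordinates.

A blind forecast, given the structures, the kind of step and a remark on the starting form and no number, read the start as the crowded cis form of a secondary amide, with the rings on the same side. The forecaster judged the end clearly lower, for it relieved the clash between the rings, let amide, furan and pyrazole lie almost flat and brought H2 up to O8 for a weak attractive contact. The neighbouring primary carboxamide, able to accept from H2 in both forms, was counted as adding little to the difference. For the barrier, the forecaster reasoned that amide resonance was lost at the saddle, that aryl substitution on nitrogen had already weakened it by sharing the lone pair with the ring, and that the furan carbonyl competed a little as well. Starting from the raised cis form took a further part off that barrier. At the saddle the forecaster pictured nitrogen pyramidalising and the partial double bond becoming essentially single, with the electron-poor acyl carbon keeping the link fairly short.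

The scale is gas-phase electronic energy, from the starting form. The calculation found a saddle point 11.7 kcal/mol above the start. The path started from a single starting conformer. The guess for the barrier, 12.5 kcal/mol, turned out 0.8 kcal/mol too high. Only one of the two paths over the top was followed. The step ends 10.1 kcal/mol below its start, which gives a barrier of 21.8 kcal/mol for the way back. The guess of -5.0 kcal/mol for the end minus the start ended up 5.1 kcal/mol too high. OrbMol v2 was fitted to ωB97M-V/def2-TZVPD.

H2 and C7 trade places: H2 is on the side of O1 in the form it leaves, C7 in the form it reaches. The dihedral angle O1-C6-N2-H2 reads 65° at the saddle point, against about 15° in the form it leaves and about 180° in the form it reaches, and the torsion angle O1-C6-N2-C7 moves from about -160° through -65° at the saddle point to about 0°. At the transition state H2 and C7 straddle the carbonyl plane and lean toward O1. C6-N2 is 1.44 Å at the saddle, against 1.37 Å in the form it leaves and 1.36 Å in the form it reaches. The forecast of 1.43 Å for the axis at the transition state lay 0.01 Å too short. The total of the bond angles around N2 moves from 360° through about 340° in the transition structure to 360°, and C6-O1 reads 1.20 Å at the transition state, against 1.22 Å in the form it leaves and 1.22 Å in the form it reaches. C7-N2 turns as well on the way: the departure from flat about C7-N2 reads about 35° at the transition state, against about 20° in the form it leaves and about 0° in the form it reaches. On the furan side, the twist about C6-C3 (zero when flat) reads about 0° at the transition state, against about 20° in the form it leaves and about 0° in the form it reaches. For the contact the forecaster named, at the transition state the distance H2···O8 reads 3.4 Å; it is 3.8 Å in the form it leaves and 2.3 Å in the form it reaches.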